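In `C[C:2]#[N+:7][N-:5][C:1](c1ccccc1F)=[C:10](C)[CH3:9]>>C/[CH:2]=[N:7]/[N:5]=[C:1](/c1ccccc1F)[C:10](C)=[CH2:9]`, the reactant has a methyl group on C2, and C2 is triply bonded to N7, which bears the positive charge. N7 is bonded to N5, which bears the negative charge. N5 is bonded to C1, and C1 carries an ortho-fluorophenyl ring and a double bond to C10. C10 bears two methyl groups, and one of them is C9, with H9 among its three hydrogens.

As drawn, from left to right, this step is a [1,6] shift of hydrogen from a methyl group, cis to the dipole on the far carbon of the vinyl group, to the nitrile carbon of an N-vinyl nitrile imine, giving an azine. This shift is one of two rival steps of this nitrile imine, and this calculation does not show it to beat the other, ring closure to a 4H-pyrazole.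

Six atoms run in one chain from the carbon that loses H9 to the carbon that gains it: C9, C10, C1, N5, N7 and C2. The bond H9-C9 breaks and the bond H9-C2 forms. Along the chain, C9-C10 rises to a double bond, C10-C1 drops to a single bond, C1-N5 rises to a double bond, and N7-C2 drops from a triple to a double bond. The formal charges on N5 and N7 are gone in the azine `[CH2:9]=[C:10](C)/[C:1](=[N:5]\[N:7]=[CH:2]\C)c1ccccc1F`. New in it is a carbon-hydrogen bond at C2, which now bears the former H9 and a methyl group. C1 and C2 stand at the two ends of the nitrogen-nitrogen unit, doubly bonded to N5 and N7 respectively, and C9 is a methylene end on C10.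

Barriers from the reactant at its lowest located minimum, in electronic energy, in the gas phase, on geometries optimised at B3LYP-D3(BJ)/def2-SVP. At B3LYP/def2-SVP this step's barrier is 23.6 kcal/mol, at B3LYP-D3(BJ)/def2-SVP 22.8 kcal/mol: a move by -0.8 kcal/mol. In its class 99 steps are computed alike, median move -2.5 kcal/mol; eight of ten moves range from -3.3 kcal/mol to -0.9 kcal/mol: this step lies over the upper end of that span. Take the barrier at B3LYP/def2-SVP of a next step computed alike and add the median of its class; the barrier at B3LYP-D3(BJ)/def2-SVP should lie within 1.6 kcal/mol of that: the sum lay that near in eight of ten or more of the steps counted. With no median added, this step's two barriers, 23.6 kcal/mol and 22.8 kcal/mol, are 0.8 kcal/mol apart; the sum comes to 21.1 kcal/mol with the median, 1.7 kcal/mol away: outside the allowance; here the barrier at B3LYP/def2-SVP taken as it is lies nearer than the sum. This step belongs to the 99 steps counted.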